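In `C[O:2][C:4](=O)/[C:1](O)=[N:5]/O` the methoxy oxygen O2 is bonded to the ester carbon C4, which also carries a carbonyl oxygen. C4 is joined to C1, and C1 bears a hydroxyl group and a double bond to N5. N5 itself carries a hydroxyl group. In the product `C[O:2][N:5](O)[C:1](O)=[C:4]=O` the methoxy group sits on N5, so the nitrogen holds two oxygen substituents, and C4 keeps only its carbonyl oxygen and its link to C1. Four bonds are involved. O2-N5 forms. C4-O2 breaks. C1-N5 drops to a single bond. C4-C1 rises to a double bond. The atoms C4, C1, N5 and O2 make up a ring of four atoms at the transition state, and the oxygen moves across it from one end of the three-atom chain to the other.

What would one expect from these structures alone? The forecaster reasoned that the product, with a ketene and a nitrogen bearing two oxygens, should lie above the conjugated reactant. It concluded that the transition state of such an uphill step should stand close to the product. The forecaster argued that a migrating oxygen in a four-membered ring could bond poorly to both ends at once, and that the two hydroxyl groups would help only slightly. A costly step was therefore expected. On timing, the forecaster thought that the ester bond to oxygen should stretch first, and that the oxygen would swing to the nitrogen only once it was nearly free. The forecaster pictured breaking and making as two stages through a single transition state.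

Two conventions come ahead of the numbers. For the energies, unless something else is named, an energy here is an electronic energy at B3LYP-D3(BJ)/def2-SVP in the gas phase, and a barrier is counted from the minimum at the reactant end of the path. For the bonds, by bond order is meant the Wiberg bond order in the IAO basis, by charge the IAO charge.

The path is now followed from the reactant end, with attention on the distance from O2 to each of its two partners. The calculation gives a point near the start of the stretch: at 24% of the stretch of the path in which the bonds change the electronic energy at B3LYP-D3(BJ)/def2-SVP in the gas phase is 52.9 kcal/mol above the minimum at the reactant end of the path, with O2-N5 at 2.19 Å (bond order 0.05), C4-O2 at 1.39 Å (0.96). The next thing to look for is the top of the path. The calculation finds that the transition state lies at 64% of the stretch of the path in which the bonds change. Seen in the molecule, at 64% of the stretch of the path in which the bonds change the electronic energy at B3LYP-D3(BJ)/def2-SVP in the gas phase is 89.9 kcal/mol above the minimum at the reactant end of the path, with O2-N5 at 1.81 Å (bond order 0.57), C4-O2 at 1.82 Å (0.41). On the position of this point, the blind forecast that the transition state would be late holds: judged by how far the bond changes have come, the transition state is late.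

How high is the climb? The calculation gives a barrier of 89.9 kcal/mol in electronic energy above the minimum at the reactant end of the path at B3LYP-D3(BJ)/def2-SVP in the gas phase. A second energy on the same geometries gives a barrier of 94.1 kcal/mol in electronic energy above the minimum at the reactant end of the path at ωB97M-V/def2-TZVP//B3LYP-D3(BJ)/def2-SVP in the gas phase. On the height, the blind forecast of 52.0 kcal/mol for the barrier in electronic energy above the minimum at the reactant end of the path at B3LYP-D3(BJ)/def2-SVP in the gas phase came out 37.9 kcal/mol too low.

Do the two bonds to O2 change one after the other? For the breaking bond the calculation finds that C4-O2 is half changed at 55% of the stretch of the path in which the bonds change. For the forming bond, O2-N5 is half changed at 59% of that stretch. On the sequence, the blind forecast that C4-O2 would change before O2-N5 along the path stays open: the calculation does not settle it. On the shape of the path, the forecast that the path would run in two stages does not hold: along the path the bonds change in one stage.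

What remains is the product end of the stretch, where O2 has settled on its new partner and the energy of the rearranged skeleton can be read. There the calculation shows that at 100% of the stretch of the path in which the bonds change the electronic energy at B3LYP-D3(BJ)/def2-SVP in the gas phase is 80.1 kcal/mol above the minimum at the reactant end of the path, with O2-N5 at 1.46 Å (bond order 0.91), C4-O2 at 2.30 Å (0.08).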